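The part that moves is the link between a carbonyl carbon and the nitrogen beside it, a nitrogen that carries a hydrogen and a ring. In each the step is a rotation about the carbon-nitrogen bond in an N-aryl amide. Let us read the drawings one at a time before any energy appears. Both energies and geometries rest on a neural network potential named OrbMol v2. Keep the far ends of each molecule in view as you read.

Start with `CCc1cc(C(N)=O)[c:3]([NH:4][C:2](=[O:1])[c:5]2n[nH]cc2[N+](=O)[O-])s1`, molecule A. Its carbonyl carbon C2 is bonded to C5 of a pyrazole ring whose neighbouring carbon bears a nitro group, and N4 is bonded to C3 of a thiophene ring. Beside C3 lie the ring sulfur and a ring carbon carrying a primary amide, and an ethyl group sits on the other side of the sulfur. At the outset C3 of molecule A stands on the side of O1, and at the finish H4 does. At the outset C2-N4 of molecule A is 1.36 Å, at the top 1.43 Å, at the finish 1.37 Å. C2-C5 of molecule A turns as well on the way.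

Next take `O=C(O)CNC(=O)c1c[c:7]([NH:10][C:9](c2cc3ccccc3[nH]2)=[O:11])c[nH]1`, molecule B. Its carbonyl carbon C9 is bonded to an indole at the ring carbon beside the ring nitrogen, and N10 is bonded to C7 of a pyrrole ring. That pyrrole also carries an amide side chain ending in a carboxylic acid. C7 and H10 of molecule B trade places: C7 is on the side of O11 at the outset, H10 at the finish. C9-N10 of molecule B goes from 1.36 Å at the outset to 1.44 Å at the top and to 1.36 Å at the finish. C7-N10 of molecule B turns as well on the way.

Last comes `COc1ccc(-c2c(-c3cc(Cl)c(O)cc3O)no[c:16]2[NH:13][C:17](=[O:14])[C:15](C)(C)C)cc1`, molecule C. Its carbonyl carbon C17 is bonded to C15, the central carbon of a tert-butyl group, and N13 is bonded to C16 of an isoxazole ring. C16 sits beside the ring oxygen and next to a ring carbon with a methoxyphenyl group, and the following ring carbon holds a phenyl ring with chlorine and hydroxyl groups. The side of O14 of molecule C is held by C16 at the outset and by H13 at the finish. At the top C17-N13 of molecule C comes to 1.47 Å; it is 1.39 Å at the outset and 1.40 Å at the finish. A turn about C16-N13 of molecule C comes with the motion. The group joined through C17-C15 of molecule C turns as well.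

A note on the numbers before we use them. OrbMol v2 was trained to match ωB97M-V in def2-TZVPD. Now to your question: how do the barriers rank? The zero is the starting minimum, with gas-phase electronic energy. The calculation yields a 20.6 kcal/mol barrier for molecule A and a 15.3 kcal/mol barrier for molecule B. It also gives a barrier of 9.6 kcal/mol for molecule C. Each barrier comes from one starting conformer only. The ends of the steps are worth a look too. The step of molecule A ends 5.3 kcal/mol above its start. A single saddle point was computed in each molecule, and more may exist. The step of molecule B ends 1.8 kcal/mol above its start. These molecules differ in more than the groups beside the axis. The end of molecule C lies 1.8 kcal/mol above the start. Ranked by rising barrier: molecule C, molecule B, molecule A.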